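`C[C:4]([CH:3]=[CH2:6])=[CH2:5].C/[CH:7]=[CH:9]/C=O`

Six atoms make up the ring in which the bonds change: C3, C4, C5 and C6 of the diene `C[C:4]([CH:3]=[CH2:6])=[CH2:5]`, and C7 and C9 of the aldehyde `C/[CH:7]=[CH:9]/C=O`. Reading the labels: C3 and C4 are the two inner carbons of the diene, joined by a single bond as drawn, and C5 and C6 are its methylene ends. C4 carries the methyl group. On the other molecule C7 carries a methyl group and C9 carries the formyl group, with a double bond between C7 and C9.

Two bonds form in every case, each from a methylene end of the diene to one of those two alkene carbons. The fork lies in which end meets which carbon. In the para pairing the new bonds are C6-C9 and C5-C7: `C[C:4]([CH:3]=[CH2:6])=[CH2:5].C/[CH:7]=[CH:9]/C=O>>C[C:4]1=[CH:3][CH2:6][C@H:9](C=O)[C@@H:7](C)[CH2:5]1`. In the meta pairing they are C6-C7 and C5-C9: `C[C:4]([CH:3]=[CH2:6])=[CH2:5].C/[CH:7]=[CH:9]/C=O>>C[C:4]1=[CH:3][CH2:6][C@H:7](C)[C@@H:9](C=O)[CH2:5]1`. The para product is `C[C:4]1=[CH:3][CH2:6][C@H:9](C=O)[C@@H:7](C)[CH2:5]1`, its ring running C4, C3, C6, C9, C7, C5. The meta product is `C[C:4]1=[CH:3][CH2:6][C@H:7](C)[C@@H:9](C=O)[CH2:5]1`, its ring running C4, C3, C6, C7, C9, C5. The remaining changes are shared by all four paths. C3-C4 rises to a double bond. C6-C3 drops to a single bond, C4-C5 drops to a single bond, and C7-C9 drops to a single bond.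

Each pairing goes by two names, endo and exo, and in all four transition states the aldehyde's carbonyl group is s-cis to the C7-C9 double bond. That gives exo para, endo para, endo meta and exo meta. So the open questions for these notes: how long are the two new bonds at each transition state, and how far has each come? How high is each barrier? Can one of the four be named as the path with the lowest barrier, or do some lie too close? And do the paths differ in reaction energy?

A note on terms: by bond order is meant the Wiberg bond order in the IAO basis, at B3LYP-D3(BJ)/def2-SVP.

Begin with exo para. The calculation has 2.51 Å for C6-C9 and 2.04 Å for C5-C7 at the transition state of the exo para path. Of those two bonds, C6-C9 has covered 26% of the way to its product bond order, and C5-C7 has covered 48% of the way to its product bond order.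

Endo para is the other member of this pairing, with the same two bonds in the making. Its optimised structure shows 2.57 Å for C6-C9 and 2.05 Å for C5-C7 at the transition state of the endo para path. For progress, C6-C9 has covered 22% of the way to its product bond order, and C5-C7 has covered 48% of the way to its product bond order.

Over to the meta pairing, where the bonds in question are C6-C7 and C5-C9. Endo meta has 2.04 Å for C6-C7 and 2.52 Å for C5-C9 at the transition state of the endo meta path. Of this pair, C6-C7 has covered 49% of the way to its product bond order, and C5-C9 has covered 24% of the way to its product bond order.

Exo meta is the fourth structure, and it has 2.05 Å for C6-C7 and 2.48 Å for C5-C9 at the transition state of the exo meta path. For progress, C6-C7 has covered 47% of the way to its product bond order, and C5-C9 has covered 27% of the way to its product bond order.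

Now the heights. Barriers are counted from the separated molecules; unless something else is named they are given in electronic energy, in the gas phase, at ωB97M-V/def2-TZVP//B3LYP-D3(BJ)/def2-SVP. Taking the four paths in the same order, the calculation arrives at a 19.7 kcal/mol barrier in electronic energy above the separated molecules at ωB97M-V/def2-TZVP//B3LYP-D3(BJ)/def2-SVP in the gas phase on the exo para path. Next stands an 18.7 kcal/mol barrier in electronic energy above the separated molecules at ωB97M-V/def2-TZVP//B3LYP-D3(BJ)/def2-SVP in the gas phase on the endo para path. The third is a 19.0 kcal/mol barrier in electronic energy above the separated molecules at ωB97M-V/def2-TZVP//B3LYP-D3(BJ)/def2-SVP in the gas phase on the endo meta path. Then comes a 20.7 kcal/mol barrier in electronic energy above the separated molecules at ωB97M-V/def2-TZVP//B3LYP-D3(BJ)/def2-SVP in the gas phase on the exo meta path. Across the four there is a range of 2.0 kcal/mol between the lowest and the highest value of the barrier in electronic energy above the separated molecules at ωB97M-V/def2-TZVP//B3LYP-D3(BJ)/def2-SVP in the gas phase in the series.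

Now the comparison, pair by pair. Start with the two endo paths: the barrier in electronic energy above the separated molecules at ωB97M-V/def2-TZVP//B3LYP-D3(BJ)/def2-SVP in the gas phase of the endo meta path and that of the endo para path lie 0.3 kcal/mol apart, which counts as about the same. On this pair, the endo para path and the endo meta path lie too close to name a winner. Next pair: the barrier in electronic energy above the separated molecules at ωB97M-V/def2-TZVP//B3LYP-D3(BJ)/def2-SVP in the gas phase on the endo meta path, 19.0 kcal/mol, and that on the exo para path, 19.7 kcal/mol, are about the same. Another pair: the barrier in electronic energy above the separated molecules at ωB97M-V/def2-TZVP//B3LYP-D3(BJ)/def2-SVP in the gas phase of the exo para path and that of the endo para path lie 1.0 kcal/mol apart, which counts as about the same. A fourth pair: the barrier in electronic energy above the separated molecules at ωB97M-V/def2-TZVP//B3LYP-D3(BJ)/def2-SVP in the gas phase on the exo meta path, 20.7 kcal/mol, is higher than that on the endo para path, 18.7 kcal/mol.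

What sets the transition states apart? Which new bond has come further on each path? For the para pairing, at the transition state of the exo para path, C5-C7 is further along than C6-C9, and at the transition state of the endo para path, C5-C7 is further along than C6-C9. For the meta pairing, at the transition state of the endo meta path, C5-C9 is less advanced than C6-C7, and at the transition state of the exo meta path, C5-C9 is less advanced than C6-C7. Where do the saddle points stand along the way from the starting molecules to the products? The transition state is early in all four paths.

Last open question, the two products against the starting molecules: in rising order of the reaction energy in electronic energy between the separate, relaxed molecules of the two sides at ωB97M-V/def2-TZVP//B3LYP-D3(BJ)/def2-SVP in the gas phase: the endo meta path, -42.6 kcal/mol, and the endo para path, -42.6 kcal/mol, and the exo meta path, -42.6 kcal/mol, and the exo para path, -42.6 kcal/mol, about the same.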